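The ring of `CO[C:1]1=[C:4](OC)[C@H:9](OC(F)(F)F)[C:5]1=O` is built from four carbon atoms. C1 and C4 are joined by the ring double bond, and each bears a methoxy group. C5 is the carbonyl carbon and stands between C1 and C9. C9 bears a trifluoromethoxy group and a hydrogen, and it is drawn as a stereocentre. The bond to be considered, then, joins the carbonyl carbon to the carbon that carries the trifluoromethoxy group.

With labels on the reacting atoms, the step is drawn as `CO[C:1]1=[C:4](OC)[C@H:9](OC(F)(F)F)[C:5]1=O>>CO[C:1](/[C:4](OC)=[CH:9]\OC(F)(F)F)=[C:5]=O`. The step drawn here, read from left to right, is an electrocyclic ring opening of a cyclobutenone to a vinylketene.

Reading the two sides against each other, C5-C9 breaks. C5-C1 rises to a double bond, C4-C9 rises to a double bond, and C1-C4 drops to a single bond. On the right, C5 is left bonded to C1 and to its oxygen alone, while each methoxy group stays on its original carbon.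

How high is the saddle point that separates these two structures? From which minimum is that height counted? What becomes of the number when the method changes, and when a continuum surrounds the molecule?

Energies are given in electronic energy at ωB97M-V/def2-TZVP//B3LYP-D3(BJ)/def2-SVP in the gas phase, unless something else is named, and a barrier is counted from the reactant at its lowest located minimum. On this convention, the calculation arrives at a barrier in electronic energy above the reactant at its lowest located minimum at ωB97M-V/def2-TZVP//B3LYP-D3(BJ)/def2-SVP in the gas phase that comes to 37.9 kcal/mol. The minimum at the reactant end of the path is a starting point of its own, and from it the opening has a barrier in electronic energy above the minimum at the reactant end of the path at ωB97M-V/def2-TZVP//B3LYP-D3(BJ)/def2-SVP in the gas phase that comes to 37.9 kcal/mol.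

The next question concerns the method: what does the energy of the same saddle point and the same minima come to when the geometries stay untouched and the energy evaluation alone is replaced? The barrier in electronic energy above the reactant at its lowest located minimum in the gas phase, always with the saddle point and the minima on both sides as optimised at B3LYP-D3(BJ)/def2-SVP, comes to 34.4 kcal/mol at B3LYP-D3(BJ)/def2-SVP, 38.4 kcal/mol at M06-2X/6-31G(d), 37.5 kcal/mol at PBE0-D3(BJ)/def2-TZVP, 39.3 kcal/mol at ωB97X-D/6-311+G(d,p) and 37.9 kcal/mol at ωB97M-V/def2-TZVP.

Each replacement can also be set against the level of the geometry itself. For the first of them, going from B3LYP-D3(BJ)/def2-SVP to M06-2X/6-31G(d)//B3LYP-D3(BJ)/def2-SVP, in electronic energy in the gas phase, raises the barrier, counted from the reactant at its lowest located minimum, by 4.1 kcal/mol. Likewise, going from B3LYP-D3(BJ)/def2-SVP to PBE0-D3(BJ)/def2-TZVP//B3LYP-D3(BJ)/def2-SVP, in electronic energy in the gas phase, raises the barrier, counted from the reactant at its lowest located minimum, by 3.1 kcal/mol. For the third, going from B3LYP-D3(BJ)/def2-SVP to ωB97X-D/6-311+G(d,p)//B3LYP-D3(BJ)/def2-SVP, in electronic energy in the gas phase, raises the barrier, counted from the reactant at its lowest located minimum, by 4.9 kcal/mol.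

Last comes the surrounding medium, with two continuum models for each of two solvents. Does the answer depend on the solvent, and on the model? For the first solvent, going from the gas phase to a conductor-like polarizable continuum model of acetonitrile at B3LYP-D3(BJ)/def2-SVP, in electronic energy, raises the barrier, counted from the reactant at its lowest located minimum, by 1.3 kcal/mol. With its second model, going from the gas phase to the SMD (solvation model based on density) continuum model of acetonitrile at B3LYP-D3(BJ)/def2-SVP, in electronic energy, raises the barrier, counted from the reactant at its lowest located minimum, by 1.8 kcal/mol. Turning to the other solvent, going from the gas phase to a conductor-like polarizable continuum model of toluene at B3LYP-D3(BJ)/def2-SVP, in electronic energy, moves the barrier, counted from the reactant at its lowest located minimum, by 0.8 kcal/mol, which counts as about the same. With its second model, going from the gas phase to the SMD (solvation model based on density) continuum model of toluene at B3LYP-D3(BJ)/def2-SVP, in electronic energy, raises the barrier, counted from the reactant at its lowest located minimum, by 1.4 kcal/mol.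

There remains the place where the step leads, the open-chain `COC(=C=O)/C(=C\OC(F)(F)F)OC`. The opening has a reaction energy in electronic energy between the minima at the two ends of the path at ωB97M-V/def2-TZVP//B3LYP-D3(BJ)/def2-SVP in the gas phase that comes to 22.4 kcal/mol. It also has a reaction energy in electronic energy between the minima at the two ends of the path at B3LYP-D3(BJ)/def2-SVP in the gas phase that comes to 20.3 kcal/mol.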